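`Cc1ccc(N2COc3cc[c:3]([I:2])cc3C2)cc1.[Cu:1]<-1([N:4]2C(CCC2)=O)<-[n]2ccccc2-c2[n]1cccc2`

A: Both sides of this step keep the Cu1-N4 bond, the nitrogen chelate on Cu1, and the fused ring carrying its tolyl group.

B: Here is the copper complex with the aryl iodide: `Cc1ccc(N2COc3cc[c:3]([I:2])cc3C2)cc1.[Cu:1]<-1([N:4]2C(CCC2)=O)<-[n]2ccccc2-c2[n]1cccc2>>[Cu:1]<-1(<-[n]2ccccc2-c2cccc[n]12)([N:4]1C(=O)CCC1)([I:2])[c:3]1ccc2OCN(c3ccc(C)cc3)Cc2c1`.

A: The step is the cleavage of an aryl-halogen bond at a neutral copper complex, an oxidative addition.

B: As the drawing has it, Cu1-C3 and Cu1-I2 form, and C3-I2 breaks. The ligands on Cu1 at the start include bipyridine and a deprotonated pyrrolidinone.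

A: The two drawn molecules lie together as one complex at the start. At the start the aryl halide lies beside the complex and is not bound to Cu1, so the barrier holds its whole approach.

B: The origin of both energies and geometries is OrbMol v2, a neural network potential.

A: All three points were computed with paired spins, as a singlet.

B: The forecaster saw the drawing, the kind of step, the method and a note on the starting form, but no number. The forecaster read the copper as an electron-rich centre, pushed on by the anionic nitrogen N4 and held firmly by the bipyridine chelate, yet judged the climb to copper(III) costly, since the d shell is tightly held. It saw the ring oxygen para to C3 donating into the arene, which made the C3-I2 antibonding orbital a poorer acceptor. The fused ring and the tolyl group seemed too remote to interfere, with only hydrogens at the ortho positions. It pictured a concerted three-centre saddle point, copper slipping onto C3 while iodide left sideways. With the end uphill, it placed the saddle late, Cu1-C3 almost formed and C3-I2 well stretched. The associated start offered no help from prior contact, and the gas phase gave no stabilisation to charge separation, so it committed to a high barrier. It still took the end as moderately uphill, with copper(III) poorly stabilised despite the new bonds.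

A: What did the calculation find for the forming copper-carbon bond?

B: Cu1-C3 is 2.04 Å in the transition structure and 1.90 Å in the second minimum. The forecast of 1.99 Å for Cu1-C3 at the saddle proved 0.05 Å too short.

A: And the bond that breaks?

B: In the first minimum C3-I2 is 2.09 Å, at the saddle point 2.42 Å, in the second minimum 3.26 Å. For C3-I2 at the saddle point the forecast was 2.36 Å, 0.06 Å too short.

A: What about the iodine on copper and the rest of the metal's surroundings?

B: Cu1-I2 is 2.55 Å at the saddle point and 2.54 Å in the second minimum. Cu1-N4 runs from 1.99 Å at the transition state to 1.91 Å in the second minimum. The angle C3-Cu1-I2 passes from 63° in the transition structure to 93° in the second minimum. At the transition state the angle N4-Cu1-C3 is 100°, in the second minimum 82°.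

A: Which energies were used?

B: OrbMol v2 aims to copy ωB97M-V/def2-TZVPD; a small network taught at that level on like steps corrected its electronic energies.

A: Which energy comes first?

B: Values are gas-phase electronic energy, counted from the starting minimum, unless noted.

A: The step has an activation barrier of 20.9 kcal/mol in electronic energy.

B: The barrier counts from a single conformer and arrangement of the partners, and a lower one is not ruled out.

A: The guess for the barrier in electronic energy, 28.0 kcal/mol, was 7.1 kcal/mol too high. The end lies 17.4 kcal/mol above the start in electronic energy.

B: On end minus start in electronic energy the forecaster gave 11.0 kcal/mol, which is 6.4 kcal/mol too low. The profile also gives 3.5 kcal/mol in electronic energy for the reverse step.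

A: The electronic energies hold no zero-point energy.

B: The correction enters the electronic energy only, and the thermal terms are the potential's own.

A: The free-energy profile carries 20.7 kcal/mol as the free energy of activation at 298 K and one atmosphere (low modes treated after Grimme). In free energy at 298 K, end minus start is 16.3 kcal/mol.

B: The earlier and later steps of the cycle were not calculated.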